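`C[C:3]1(C)[C:9](=O)[O:5][C@H:8]1c1ncco1>>C[C:3](C)=[CH:8]c1ncco1.O=[C:9]=[O:5]`

`C[C:3]1(C)[C:9](=O)[O:5][C@@H:8]1c1ccoc1>>C[C:3](C)=[CH:8]c1ccoc1.O=[C:9]=[O:5]`

Read from left to right, both reactions drawn here are of one class: each is a loss of carbon dioxide from a beta-lactone ([2+2] cycloreversion to an alkene).

Single change between the two structures: the group on C8, an oxazol-2-yl ring in the oxazol-2-yl member and a 3-furyl ring in the 3-furyl member. Note for later: oxazol-2-yl is a five-membered ring holding one oxygen and one nitrogen, bonded through the carbon between those two; 3-furyl is a five-membered ring holding one oxygen, with one carbon between that oxygen and the point of attachment. Each reactant is a four-membered lactone. Going round the ring: C3 with its two methyl groups; C9, the carbonyl carbon; O5, the ring oxygen; C8 with one hydrogen and the varied group; then back to C3. The bond changes are the same in both members: C3-C9 breaks and C8-O5 breaks. C3-C8 rises to a double bond, and O5-C9 rises to a double bond. The varied group stands directly on C8, an atom that loses a bond. Its own ring keeps every bond as drawn. Each reaction gives two products: carbon dioxide, built from C9, O5 and the carbonyl oxygen, and an alkene with the two methyl groups on C3 and the hydrogen and varied group on C8.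

Both levels are asked on one set of geometries, optimised at B3LYP-D3(BJ)/def2-SVP; either member's barrier starts from the reactant at its lowest located minimum; electronic energy and the gas phase hold for every barrier here; which barrier is the lower is said only for gaps over 1.0 kcal/mol.

At B3LYP-D3(BJ)/def2-SVP one finds a barrier of 33.4 kcal/mol for the oxazol-2-yl member and of 32.6 kcal/mol for the 3-furyl member; with 0.8 kcal/mol between the two, the barriers are too close to call.

At B3LYP-D3(BJ)/def2-TZVP, the oxazol-2-yl member has a barrier of 31.3 kcal/mol and the 3-furyl member one of 29.4 kcal/mol; the gap is 1.9 kcal/mol, and the lower barrier is the 3-furyl member's.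

The oxazol-2-yl member's barrier moves by -2.1 kcal/mol from B3LYP-D3(BJ)/def2-SVP to B3LYP-D3(BJ)/def2-TZVP, the 3-furyl member's by -3.2 kcal/mol: the gap (the 3-furyl member's barrier less the oxazol-2-yl member's) goes from -0.8 kcal/mol to -1.9 kcal/mol and so moves by 1.1 kcal/mol.

With 196 pairs of 106 reactions of this class counted, barriers move by 3.4 kcal/mol in the median, gaps by 0.5 kcal/mol, each taken without its sign; in eight of ten pairs the gap moves by 1.0 kcal/mol at most; among the 151 pairs with a called gap at B3LYP-D3(BJ)/def2-SVP the order is the same at B3LYP-D3(BJ)/def2-TZVP for 140, the other way round for none and too close to call for 11; the count holds this pair too.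

Where a further pair of the class comes in, the gap at B3LYP-D3(BJ)/def2-TZVP is usually found within 1.0 kcal/mol of the gap at B3LYP-D3(BJ)/def2-SVP; a single barrier is another matter: its median move, 3.4 kcal/mol, is at least twice the gap's, 0.5 kcal/mol; none of these numbers says how accurate either level is.

For this pair the gap's move is 1.1 kcal/mol: beyond the 1.0 kcal/mol of eight in ten; at B3LYP-D3(BJ)/def2-SVP the two are too close to call; at B3LYP-D3(BJ)/def2-TZVP the 3-furyl member has the lower barrier.

How often such an estimate holds was counted on some computed cases of the class; for further cases it may hold less often.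

On the same geometries the more reliable ωB97M-V/def2-TZVP gives barriers of 42.7 kcal/mol for the oxazol-2-yl member and 39.4 kcal/mol for the 3-furyl member.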